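`CCC[C@H:8]1[CH2:3][C:6](=O)[O:4]1>>CCC[CH:8]=[O:4].O=[C:6]=[CH2:3]`

`O=[C:6]1[CH2:3][C@@H:8](c2ncco2)[O:4]1>>O=[C:6]=[CH2:3].c1coc([CH:8]=[O:4])n1`

As drawn, from left to right, either reaction is a [2+2] cycloreversion of a beta-lactone to a ketene and a carbonyl compound.

The one change between the two structures: the group on C8. The propyl member has a straight three-carbon chain there. The oxazol-2-yl member has an oxazole ring there, five-membered, with one ring oxygen and one ring nitrogen, joined to C8 through the ring carbon between those two heteroatoms. Everything else in the two reactants is the same. Each has a four-membered lactone ring made of C8, C3, C6 and O4: C3 is a methylene, C6 is the carbonyl carbon with its exocyclic oxygen, and C8 is a stereocentre carrying one hydrogen and the group. Same bond changes in both members: C3-C8 breaks and O4-C6 breaks, and no bond forms between atoms that were unbonded. C3-C6 rises to a double bond, and C8-O4 rises to a double bond. The changed group sits directly on C8, an atom of the breaking C3-C8 bond. Products: C3 and C6 leave as ketene, identical for both members. C8 and O4 end up as an aldehyde group, with the group still on C8: butanal from the propyl member, the aldehyde carrying the oxazol-2-yl group from the oxazol-2-yl member.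

A gap is called only where it is larger than 1.0 kcal/mol; no structure is optimised anew for the other kind of energy: geometries and harmonic frequencies are those of B3LYP-D3(BJ)/def2-SVP; a barrier means, for both members, the height above the reactant at its lowest located minimum; every barrier below is computed at B3LYP-D3(BJ)/def2-SVP in the gas phase; to get the zero-point-corrected energy, the harmonic vibrations' zero-point energy is added to the electronic energy.

In electronic energy, the propyl member has a barrier of 54.1 kcal/mol and the oxazol-2-yl member one of 52.3 kcal/mol: the oxazol-2-yl member has the lower one, by 1.8 kcal/mol.

In the zero-point-corrected energy the barrier is 50.8 kcal/mol for the propyl member and 49.1 kcal/mol for the oxazol-2-yl member: the two lie 1.7 kcal/mol apart, and the oxazol-2-yl member has the lower barrier.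

The change from electronic energy to the zero-point-corrected energy moves the propyl member's barrier by -3.3 kcal/mol and the oxazol-2-yl member's by -3.2 kcal/mol; the gap, the oxazol-2-yl member's barrier less the propyl member's, goes from -1.8 kcal/mol to -1.7 kcal/mol: a move of 0.1 kcal/mol.

Among 170 counted pairs that 138 reactions of the class form, 3.0 kcal/mol is the median size of a barrier's move and 0.2 kcal/mol that of a gap's; eight of ten gaps move by 0.5 kcal/mol or less; 129 of the pairs have a gap that is called in electronic energy: in the zero-point-corrected energy the order is kept in 124 of these, turned round in none and too close to call in 5; this pair is one of those counted.

With a further pair of the class in view, the gap in electronic energy carries over to the zero-point-corrected energy as it is, within 0.5 kcal/mol in eight cases of ten; a single barrier is another matter: its median move, 3.0 kcal/mol, is at least twice the gap's, 0.2 kcal/mol; none of these numbers says how accurate the harmonic treatment is.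

This pair's gap moves by 0.1 kcal/mol, within the 0.5 kcal/mol that eight of ten keep; the order of the two holds, with the oxazol-2-yl member the lower in electronic energy as in the zero-point-corrected energy.

How often such an estimate holds was counted on some computed cases of the class; for further cases it may hold less often.

Outside that comparison, on the same geometries, the more reliable ωB97M-V/def2-TZVP gives electronic barriers of 57.8 kcal/mol for the propyl member and 59.9 kcal/mol for the oxazol-2-yl member. By those values the propyl member has the lower barrier, the reverse of the order found above. With zero-point energy, by the same corrections as above, they become 54.5 kcal/mol for the propyl member and 56.7 kcal/mol for the oxazol-2-yl member, so there the propyl member has the lower barrier, the reverse of the order found above.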